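Start with what sits on the reacting atoms in `Br[C:1]#[N+:5][O-:9].C[C:2](C)=[CH:4]c1ccc(Cl)cc1>>C[C:2]1(C)[O:9][N:5]=[C:1](Br)[C@@H:4]1c1ccc(Cl)cc1`. C1 carries a bromine and is triple-bonded to N5, and N5 bears O9 with its negative charge. C2 carries two methyl groups, and C4, its double-bond partner, carries one hydrogen and a ring with a chlorine in the para position. What has to change? C1-C4 forms, O9-C2 forms, C1-N5 drops to a double bond, and C4-C2 drops to a single bond. The product is a ring of five atoms.

As drawn, from left to right, this step is a 1,3-dipolar cycloaddition of a nitrile oxide to an alkene.

How high should the barrier be? The forecaster reasoned that the bromine on C1 would make the dipole more electrophilic and a good match for the alkene. The forecaster expected the two methyl groups on C2 to raise the barrier, because they would stand in the way of O9 and C2 would have to pyramidalise. And the overall energy? The forecaster reasoned that two pi bonds would become two sigma bonds and that the dipole would shed its charge separation, so the reaction energy should be strongly negative.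

Before you see any number, fix the convention: unless the sentence names something else, read every energy as electronic energy at ωB97M-V/def2-TZVP on geometries from B3LYP-D3(BJ)/def2-SVP in the gas phase and every barrier as measured from the separated molecules. So how high is the saddle point? The calculation finds a barrier of 9.4 kcal/mol at ωB97M-V/def2-TZVP//B3LYP-D3(BJ)/def2-SVP in the gas phase, in electronic energy, above the separated molecules. The blind forecast of 14.0 kcal/mol for the barrier in electronic energy above the separated molecules at ωB97M-V/def2-TZVP//B3LYP-D3(BJ)/def2-SVP in the gas phase turned out 4.6 kcal/mol too high.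

That is one number among several, so let us change the kind of energy. Zero-point energy is the vibrational energy that a molecule keeps even in its lowest state. Bring that term in and you have a barrier of 9.7 kcal/mol at ωB97M-V/def2-TZVP//B3LYP-D3(BJ)/def2-SVP in the gas phase, in electronic energy with zero-point energy, above the separated molecules. Enthalpy comes next, with a barrier of 9.2 kcal/mol at ωB97M-V/def2-TZVP//B3LYP-D3(BJ)/def2-SVP in the gas phase, in enthalpy, above the separated molecules. What about free energy? Here you meet a barrier of 21.8 kcal/mol at ωB97M-V/def2-TZVP//B3LYP-D3(BJ)/def2-SVP in the gas phase, in free energy (harmonic, 1 atm), above the separated molecules. Treat the low modes differently and you get a barrier of 22.2 kcal/mol at ωB97M-V/def2-TZVP//B3LYP-D3(BJ)/def2-SVP in the gas phase, in free energy (low modes after Grimme, 1 atm), above the separated molecules. Now change the standard state, and the harmonic route gives a barrier of 20.0 kcal/mol at ωB97M-V/def2-TZVP//B3LYP-D3(BJ)/def2-SVP in the gas phase, in free energy (harmonic, 1 M), above the separated molecules. The Grimme route then gives a barrier of 20.3 kcal/mol at ωB97M-V/def2-TZVP//B3LYP-D3(BJ)/def2-SVP in the gas phase, in free energy (low modes after Grimme, 1 M), above the separated molecules.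

Now keep the geometries and change the method. With the saddle point and the minima on both sides kept as optimised at B3LYP-D3(BJ)/def2-SVP, the barrier in electronic energy above the separated molecules in the gas phase comes to 4.4 kcal/mol at B3LYP-D3(BJ)/def2-SVP, 8.8 kcal/mol at M06-2X/6-31G(d), 13.1 kcal/mol at M06-2X/def2-TZVP and 9.4 kcal/mol at ωB97M-V/def2-TZVP. What does each move amount to? Going from B3LYP-D3(BJ)/def2-SVP to M06-2X/6-31G(d)//B3LYP-D3(BJ)/def2-SVP, in electronic energy in the gas phase, raises the barrier, counted from the separated molecules, by 4.4 kcal/mol. Likewise, going from B3LYP-D3(BJ)/def2-SVP to M06-2X/def2-TZVP//B3LYP-D3(BJ)/def2-SVP, in electronic energy in the gas phase, raises the barrier, counted from the separated molecules, by 8.7 kcal/mol.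

Where does the step lead? The geometry's own method gives a -43.3 kcal/mol reaction energy at B3LYP-D3(BJ)/def2-SVP in the gas phase, in electronic energy, between the minima at the two ends of the path. The path ends with a -54.0 kcal/mol reaction energy at ωB97M-V/def2-TZVP//B3LYP-D3(BJ)/def2-SVP in the gas phase, in electronic energy, between the minima at the two ends of the path. The calculation also has a -60.4 kcal/mol reaction energy at ωB97M-V/def2-TZVP//B3LYP-D3(BJ)/def2-SVP in the gas phase, in electronic energy, between the separate, relaxed molecules of the two sides. The blind forecast of -44.0 kcal/mol for the reaction energy in electronic energy between the separate, relaxed molecules of the two sides at ωB97M-V/def2-TZVP//B3LYP-D3(BJ)/def2-SVP in the gas phase turned out 16.4 kcal/mol too high.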